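We begin with the frontier orbitals, and for that the reaction goes on the board: `CCOC(=O)[C:7]#[N+:6][S-:2].C[N:1]=[CH2:3]>>CCOC(=O)[C:7]1=[N:6][S:2][CH2:3][N:1]1C`. The step drawn here, read from left to right, is a 1,3-dipolar cycloaddition of a nitrile sulfide to an imine. Partner A is `CCOC(=O)[C:7]#[N+:6][S-:2]`, which bears S2, N6 and C7, and partner B is `[CH2:3]=[N:1]C`, which bears N1 and C3. Partner A brings the HOMO of partner A at -6.5 eV at B3LYP-D3(BJ)/def2-SVP and the LUMO of partner A at -2.4 eV at B3LYP-D3(BJ)/def2-SVP. Partner B brings the HOMO of partner B at -6.9 eV at B3LYP-D3(BJ)/def2-SVP and the LUMO of partner B at -0.3 eV at B3LYP-D3(BJ)/def2-SVP. Which pairing of occupied and empty orbital lies closer? The gap from the HOMO of partner A to the LUMO of partner B at B3LYP-D3(BJ)/def2-SVP, 6.2 eV, is larger than the gap from the HOMO of partner B to the LUMO of partner A at B3LYP-D3(BJ)/def2-SVP, 4.5 eV.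

Now let us read the drawing. Two bonds form, C7-N1 and S2-C3, and the product is a five-membered ring. C7 bears the ester group, N1 bears a methyl group, and C3 is a methylene carbon. In partner A, N6 carries the formal positive charge and S2 the formal negative one. In the same step, N1-C3 drops to a single bond and C7-N6 drops to a double bond.

Our yardstick for these changes needs stating: bond orders are Wiberg bond orders in the IAO basis and charges are IAO charges, at B3LYP-D3(BJ)/def2-SVP. What do the two new bonds look like at the saddle point, how far has each come, and where does that point lie between the two ends of the path?

The saddle point shows lengths of 2.09 Å for C7-N1 and 3.05 Å for S2-C3 at the transition state. The ring at the other end of the path has C7-N1 measuring 1.39 Å at the product end of the path and S2-C3 measuring 1.85 Å. Turning to bond orders, the bond order of S2-C3 at the transition state, 0.12, is smaller than that of C7-N1, 0.28. Measured against the product, C7-N1 has covered 24% of the way to its product bond order at the transition state, and S2-C3 has covered 12% of the way to its product bond order. Meanwhile the two bonds of the partners show a C7-N6 bond order of 2.15 and an N1-C3 bond order of 1.84. This is an early transition state.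

What happens to the charge on N1 on the way there? We find -0.25 e on N1 at the reactant end of the path and -0.19 e on N1 at the transition state.

Now for the energies. Unless something else is named, barriers are counted from the complex of the two partners and given in free energy (low modes after Grimme, 1 atm), in the gas phase, at ωB97M-V/def2-TZVP//B3LYP-D3(BJ)/def2-SVP. What does it cost to bend each partner into shape? The electronic distortion energy of partner B at B3LYP-D3(BJ)/def2-SVP in the gas phase, 0.4 kcal/mol, is smaller than that of partner A, 9.2 kcal/mol. Between the bent partners, the calculation finds an electronic interaction energy of -11.5 kcal/mol between the two distorted partners at the transition state at B3LYP-D3(BJ)/def2-SVP in the gas phase.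

How high is the climb, then? We arrive at a 10.2 kcal/mol barrier above the complex of the two partners, in free energy (low modes after Grimme, 1 atm) at ωB97M-V/def2-TZVP//B3LYP-D3(BJ)/def2-SVP in the gas phase. And where does the step end? At the far end of the path stands a reaction energy of -38.9 kcal/mol between the minima at the two ends of the path, in free energy (low modes after Grimme, 1 atm) at ωB97M-V/def2-TZVP//B3LYP-D3(BJ)/def2-SVP in the gas phase.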